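A: Here is the step as drawn: `C(F)(c1cc(C(F)(F)F)cc(c1)CN(C(=O)c1c(c2ccccc2n[c:7]1[CH2:8]O)-c1ccccc1)C)(F)F.c12C([N:4]([O:6])C(c2cccc1)=O)=O>>[CH:8](O)[c:7]1nc2c(c(c1C(=O)N(Cc1cc(cc(c1)C(F)(F)F)C(F)(F)F)C)-c1ccccc1)cccc2.C1(=O)[N:4](C(=O)c2ccccc12)[OH:6]`

B: What can be read off those structures?

A: C8 bears a hydroxyl group and two hydrogens, one of them H8, and it is attached to C7. C7 is a ring carbon bonded to the ring nitrogen. The ring carbon next to C7 carries a tertiary amide, and the one beyond that carries a phenyl group. O6 is the radical oxygen on N4, the imide nitrogen between two carbonyl groups. C8-H8 breaks and H8-O6 forms. In kind, the step is a hydrogen atom transfer to the phthalimide N-oxyl radical.

B: What would someone reason from the drawing alone?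

A: The forecaster was given the drawings, the bonds that change, the method and what was asked, but no number. It reasoned that the new oxygen-hydrogen bond would be only moderately strong because the oxyl radical would be stabilised by its nitrogen lone pair. It also reasoned that the bond at C8 would be weakened twice over. The developing radical should spread into the ring through C7 and should also gain from the lone pair on the hydroxyl oxygen.

B: Did it count on polar help?

A: The forecaster judged that polar effects should help only partly. The electrophilic oxyl oxygen would favour a hydridic hydrogen, and the hydroxyl group should supply one, but the electron-poor ring and the amide should reduce that. Binding between the partners should be partly lost at the transition state, and that would add a little to the barrier.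

B: And the geometry of that transition state?

A: The forecaster expected a nearly thermoneutral step, so both bonds should be stretched by similar amounts from their normal lengths. It reasoned that the oxygen distance should be the shorter one because the normal oxygen-hydrogen bond would be shorter.

B: Now the calculation.

A: Barriers are counted from the partners' complex, in gas-phase electronic energy. The neural network potential OrbMol v2 produced both energies and geometries. The potential was trained to match ωB97M-V/def2-TZVPD. The electronic energies were corrected by a small network taught on related steps at the potential's target DFT level.

B: How do the two sides of the step compare?

A: This step carries a 3.4 kcal/mol reaction energy from start to end of the path, with the products still together as one complex. At this level, and counted between the complexes, that is more uphill than the nearly thermoneutral step the forecaster expected.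

B: And how high is the climb?

A: The step has a 23.4 kcal/mol barrier. The blind guess of 12.0 kcal/mol for the barrier proved 11.4 kcal/mol too low. The barrier is counted from a single conformer and arrangement of the partners, and a lower one may exist.

B: What do the bonds around the reacting atoms show?

A: Beside the ring stand C7-C8 measuring 1.52 Å at the path's reactant end, C7-C8 measuring 1.48 Å at the saddle point and C7-C8 measuring 1.41 Å at the product end of the path. On the imide side stand N4-O6 measuring 1.25 Å at the path's start, N4-O6 measuring 1.32 Å in the transition structure and N4-O6 measuring 1.36 Å at the path's product end.

B: Take the breaking bond next.

A: The optimised structures have C8-H8 of length 1.09 Å at the reactant end of the path and C8-H8 measuring 1.29 Å at the transition state. The guess of 1.30 Å for C8-H8 turned out 0.01 Å too long.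

B: And the forming bond?

A: The calculation yields H8-O6 at 0.97 Å in the path's last minimum and H8-O6 measuring 1.28 Å at the transition state. The forecast of 1.20 Å for H8-O6 turned out 0.08 Å too short. Zero-point energy is missing from the electronic energies, and a hydrogen moves in this step.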